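We start on the bonds and put the step on the board: `Cc1cc(-c2cccc(C(F)(F)F)c2)c[n:5][c:7]1[N:6]=[N+:1]=[N-:2]>>Cc1cc(-c2cccc(C(F)(F)F)c2)c[n:5]2[c:7]1[n:6][n:1][n:2]2`. N5-N2 has to form, and the drawing shows no bond that breaks. C7 carries the azide chain N6, N1, N2 and stands next to the ring nitrogen N5, so the end of the chain can reach N5, and a five-membered ring of N5, C7, N6, N1 and N2 closes onto the six-membered ring. C7-N6 gains double-bond character. The methyl group and the aryl ring with its trifluoromethyl group stay as drawn. The step drawn here, read from left to right, is an azide-tetrazole ring closure.

We optimised the saddle point and the minima on both sides at B3LYP-D3(BJ)/def2-SVP, in the gas phase. Every other level on our board is a single point on those geometries. How high is the barrier at the geometry's own level? What sign does the reaction energy carry? How far does each number differ from level to level?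

Let us fix our convention: unless something else is named, an energy here is an electronic energy at B3LYP-D3(BJ)/def2-SVP in the gas phase and a barrier is counted from the reactant at its lowest located minimum. Our starting number, at the level of the geometry, is a 20.2 kcal/mol barrier at B3LYP-D3(BJ)/def2-SVP in the gas phase, in electronic energy, above the reactant at its lowest located minimum. For the overall step, that level gives a reaction energy of 1.1 kcal/mol at B3LYP-D3(BJ)/def2-SVP in the gas phase, in electronic energy, between the reactant and the product, each at its lowest located minimum.

Now we take the dispersion term away. The barrier then stands at a 20.8 kcal/mol barrier at B3LYP/def2-SVP//B3LYP-D3(BJ)/def2-SVP in the gas phase, in electronic energy, above the reactant at its lowest located minimum. The step itself comes to a reaction energy of 1.7 kcal/mol at B3LYP/def2-SVP//B3LYP-D3(BJ)/def2-SVP in the gas phase, in electronic energy, between the reactant and the product, each at its lowest located minimum. What is the dispersion term's share of the barrier? At B3LYP-D3(BJ)/def2-SVP, in electronic energy, the D3(BJ) dispersion term moves the barrier, counted from the reactant at its lowest located minimum, by 0.6 kcal/mol: the two values count as about the same.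

We put the dispersion term back and change the basis set. The calculation now gives a 17.5 kcal/mol barrier at B3LYP-D3(BJ)/6-31G(d)//B3LYP-D3(BJ)/def2-SVP in the gas phase, in electronic energy, above the reactant at its lowest located minimum. Beside it we write a reaction energy of -2.4 kcal/mol at B3LYP-D3(BJ)/6-31G(d)//B3LYP-D3(BJ)/def2-SVP in the gas phase, in electronic energy, between the reactant and the product, each at its lowest located minimum. As a shift, going from B3LYP-D3(BJ)/def2-SVP to B3LYP-D3(BJ)/6-31G(d)//B3LYP-D3(BJ)/def2-SVP, in electronic energy in the gas phase, lowers the barrier, counted from the reactant at its lowest located minimum, by 2.7 kcal/mol.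

Now we change functional and basis set at once. On the board goes a 22.3 kcal/mol barrier at M06-2X/6-311+G(d,p)//B3LYP-D3(BJ)/def2-SVP in the gas phase, in electronic energy, above the reactant at its lowest located minimum. The step stands at a reaction energy of -2.8 kcal/mol at M06-2X/6-311+G(d,p)//B3LYP-D3(BJ)/def2-SVP in the gas phase, in electronic energy, between the reactant and the product, each at its lowest located minimum. In terms of the shift, going from B3LYP-D3(BJ)/def2-SVP to M06-2X/6-311+G(d,p)//B3LYP-D3(BJ)/def2-SVP, in electronic energy in the gas phase, raises the barrier, counted from the reactant at its lowest located minimum, by 2.1 kcal/mol.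

We keep that functional and swap the basis set. This single point has a 23.3 kcal/mol barrier at M06-2X/def2-TZVP//B3LYP-D3(BJ)/def2-SVP in the gas phase, in electronic energy, above the reactant at its lowest located minimum. Its companion is a reaction energy of -2.4 kcal/mol at M06-2X/def2-TZVP//B3LYP-D3(BJ)/def2-SVP in the gas phase, in electronic energy, between the reactant and the product, each at its lowest located minimum. Here, going from B3LYP-D3(BJ)/def2-SVP to M06-2X/def2-TZVP//B3LYP-D3(BJ)/def2-SVP, in electronic energy in the gas phase, raises the barrier, counted from the reactant at its lowest located minimum, by 3.1 kcal/mol.

One more functional remains, on the basis set of the geometry's own level. We write down a 21.5 kcal/mol barrier at ωB97X-D/def2-SVP//B3LYP-D3(BJ)/def2-SVP in the gas phase, in electronic energy, above the reactant at its lowest located minimum. The step comes with a reaction energy of -3.3 kcal/mol at ωB97X-D/def2-SVP//B3LYP-D3(BJ)/def2-SVP in the gas phase, in electronic energy, between the reactant and the product, each at its lowest located minimum. And for this last entry on the board, going from B3LYP-D3(BJ)/def2-SVP to ωB97X-D/def2-SVP//B3LYP-D3(BJ)/def2-SVP, in electronic energy in the gas phase, raises the barrier, counted from the reactant at its lowest located minimum, by 1.3 kcal/mol.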